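The trifluoromethyl member: `C/[N:1]=[N+:8](\C)[N-:5]C.FC(F)(F)[C:7]#[CH:3]>>C[N:1]1[N:8](C)[N:5](C)[C:7](C(F)(F)F)=[CH:3]1`. The 2-thienyl member: `C/[N:1]=[N+:8](\C)[N-:5]C.c1csc([C:7]#[CH:3])c1>>C[N:1]1[N:8](C)[N:5](C)[C:7](c2cccs2)=[CH:3]1`. The pair shown is made of two reactions of a single class: each time, from left to right as drawn, a 1,3-dipolar cycloaddition of an azimine to an alkyne.

Both members start from the same azimine, `C/[N:1]=[N+:8](\C)[N-:5]C`, a chain of the three nitrogen atoms N1, N8 and N5, each carrying a methyl group. In this chain N1 and N8 share a double bond, N8 carries a formal positive charge and N5 a formal negative charge. The partner on the left-hand side is in each case a terminal alkyne with the triple bond C3-C7 and a hydrogen on C3: `[CH:3]#[C:7]C(F)(F)F` in the trifluoromethyl member, `[CH:3]#[C:7]c1cccs1` in the 2-thienyl member. The right-hand side is a single molecule with a five-membered ring of N1, N8, N5, C7 and C3: `C[N:1]1[CH:3]=[C:7](C(F)(F)F)[N:5](C)[N:8]1C` in the trifluoromethyl member, `C[N:1]1[CH:3]=[C:7](c2cccs2)[N:5](C)[N:8]1C` in the 2-thienyl member. This ring has two bonds that the left-hand side lacks, N1-C3 and N5-C7. N1-N8 drops to a single bond, C3-C7 is a double bond in place of a triple bond, and both formal charges are gone. The one group that is changed is the substituent on C7, trifluoromethyl in one member and 2-thienyl in the other. Each side has it directly on an atom whose bonds change: on the left on the alkyne carbon C7, on the right on the ring carbon C7, next to N5 and C3.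

What is compared throughout is the electronic reaction energy in the gas phase; two reaction energies within 1.0 kcal/mol of each other are too close to call; otherwise the more negative one is named as the lower; both reaction energies are defined alike: the difference between the separate, relaxed molecules of the two sides, with the left-hand side subtracted; structures are not part of the comparison: reactants and products are those optimised at B3LYP-D3(BJ)/def2-SVP for both levels. Taken at M06-2X/def2-TZVP, the reaction energy is -58.0 kcal/mol in the trifluoromethyl member's case and -52.3 kcal/mol in the 2-thienyl member's; the trifluoromethyl member's reaction energy is the lower of the two, by 5.7 kcal/mol. At ωB97M-V/def2-TZVP the trifluoromethyl member shows a reaction energy of -60.1 kcal/mol, the 2-thienyl member one of -54.8 kcal/mol; the trifluoromethyl member's reaction energy is the lower of the two, by 5.3 kcal/mol. The difference, the 2-thienyl member's reaction energy less the trifluoromethyl member's, is itself a reaction energy: that of a formal exchange, the 2-thienyl member's reaction run forwards and the trifluoromethyl member's run backwards. From M06-2X/def2-TZVP to ωB97M-V/def2-TZVP, -2.1 kcal/mol is the shift of the trifluoromethyl member's reaction energy and -2.5 kcal/mol that of the 2-thienyl member's: the difference goes from +5.7 kcal/mol to +5.3 kcal/mol, a change of 0.4 kcal/mol. From 390 reactions of this class 590 pairs were formed and counted: a reaction energy shifts by 2.8 kcal/mol in the median, a difference by 0.3 kcal/mol (sizes only); eight in ten differences change by 0.7 kcal/mol at most; for the 488 pairs that can be ranked at M06-2X/def2-TZVP, the ranking at ωB97M-V/def2-TZVP is the same in 459, reversed in none and too close to call in 29; the pairs counted for the class include this pair. Looking ahead to the next pair of this class, carry the difference at M06-2X/def2-TZVP over unchanged; eight times out of ten the difference at ωB97M-V/def2-TZVP lies within 0.7 kcal/mol of that; the lower member stays the lower in 459 of 488 pairs that can be ranked; for a single reaction energy the median shift is 2.8 kcal/mol: at least twice a difference's 0.3 kcal/mol; whether either level is right in itself, these counts do not say. Held against that rule, this pair's difference changes by 0.4 kcal/mol, within the rule's 0.7 kcal/mol; the ranking is the same both times: the trifluoromethyl member lies lower at M06-2X/def2-TZVP and at ωB97M-V/def2-TZVP.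

How often such an estimate holds was counted on some computed cases of the class; for further cases it may hold less often.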